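The question is which bonds change in the step `O=[C:2]=[CH:8]Cl.CC(C)(C)OC[CH:7]=[O:4]>>CC(C)(C)OC[C@H:7]1[C@@H:8](Cl)[C:2](=O)[O:4]1` and how high its barrier is.

Two bonds form, C8-C7 and C2-O4. C8-C2 drops to a single bond, and C7-O4 drops to a single bond. No bond is broken outright and no atom leaves, so both reactants pass whole into one molecule. Each new bond joins one atom of the ketene to one atom of the aldehyde.

The ketene is `O=[C:2]=[CH:8]Cl`. Its C2 carries two double bonds, one to its outer oxygen and one to C8, and C8 bears the chlorine and one hydrogen. The aldehyde is `CC(C)(C)OC[CH:7]=[O:4]`. Its C7 carries one hydrogen, is doubly bonded to O4, and is attached to a methylene carbon, which in turn bears the oxygen of the tert-butoxy group. No drawn structure carries a formal charge.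

The product `CC(C)(C)OC[C@@H:7]1[O:4][C:2](=O)[C@@H:8]1Cl` holds a four-membered ring of three carbons and one oxygen, a beta-lactone. Counting bonds atom by atom settles the connectivity. C2 ends with the double bond to its outer oxygen and single bonds to C8 and O4. O4 ends with two single bonds, to C7 and C2. C7 has four bonds: one to hydrogen, one to the methylene carbon, one to O4 and the new one to C8. C8 also has four: to chlorine, hydrogen, C2 and C7. The tert-butoxy group and its methylene carbon keep all their bonds as drawn. The product as drawn has a defined configuration at both C7 and C8, and neither reactant has a stereocentre.

What remains is the height of the barrier on the way to this product.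

Energies are electronic, at B3LYP-D3(BJ)/def2-SVP; the barrier is counted from the complex of the two partners; each number in a solvent rests on single points at the gas-phase geometries and is set against the gas phase; 0.5 kcal/mol or less counts as about the same.

The calculation gives a barrier of 21.3 kcal/mol in the gas phase.

In acetonitrile the conductor-like model lowers the barrier by 2.6 kcal/mol and SMD lowers it by 3.6 kcal/mol.

In toluene the conductor-like model lowers the barrier by 1.3 kcal/mol and SMD lowers it by 1.9 kcal/mol.

Of the two solvents in the conductor-like model, acetonitrile gives the lower barrier, by 1.3 kcal/mol.

Charges are IAO charges.

The labelled atoms are C2 and C8 of the ketene and C7 and O4 of the aldehyde, where C8-C7 and C2-O4 form, C8-C2 drops to a single bond and C7-O4 drops to a single bond.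

At the transition state the labelled atoms bear 0.18 e less charge, signs aside, than at the reactant end of the path.

Take 100 steps computed alike whose labelled atoms bear over 0.10 e less charge, signs aside, at the transition state: acetonitrile in the conductor-like model lowers the barrier in 31 of them, leaves it about the same in 36 and raises it in 33; this step is among the 31 with the lower barrier; in SMD acetonitrile lowers this step's barrier.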